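`C[B:7](C)[O:2][CH:1]=[CH2:3].CCC[CH:9]=[O:5]`

Groups at the reacting atoms first, read off the drawing: a dimethylboron group on O2 and a propyl chain on C9, in `C[B:7](C)[O:2][CH:1]=[CH2:3].CCC[CH:9]=[O:5]>>CCC[C@@H:9]([CH2:3][CH:1]=[O:2])[O:5][B:7](C)C`. As drawn, from left to right, this step is an aldol addition of a boron enolate to an aldehyde over a ring of six in which boron passes from the enolate's oxygen to the aldehyde's. On the left stand two molecules. `[CH2:3]=[CH:1][O:2][B:7](C)C` is the boron enolate of acetaldehyde, with two methyl groups on B7 and a vinyl group on O2; C3 is the methylene end of that vinyl group, and C1 is the carbon bonded to O2. `CCC[CH:9]=[O:5]` is butanal, whose aldehyde carbon C9 is double-bonded to O5 and carries one hydrogen. On the right stands one molecule, `CCC[C@@H:9]([CH2:3][CH:1]=[O:2])[O:5][B:7](C)C`, an aldehyde again, but now with C1 as the aldehyde carbon and O2 as its oxygen. Its chain runs from the propyl group through C9 and C3 to C1, and a dimethylboryloxy group sits on C9. New on the product side are C3-C9 and B7-O5; O2-B7 is gone. C1-O2 rises to a double bond, C3-C1 drops to a single bond, and O5-C9 drops to a single bond. C9 carries no stereo mark in butanal; in the product it is a stereocentre, drawn with a single configuration. Everything here is at B3LYP-D3(BJ)/def2-SVP in the gas phase, the geometries and harmonic frequencies too; the two reaction energies told here are taken between the separate, relaxed molecules of the two sides, as the product side's energy less the reactant side's; the class is one in which two molecules become one; 298.15 K, every species an ideal gas at 1 atm; the entropy term means minus the temperature times the entropy of the product side less that of the reactant side, so lost entropy shows as a plus. For this step the calculation gives a reaction energy of -27.7 kcal/mol in electronic energy and of -11.4 kcal/mol in free energy: its correction is +16.3 kcal/mol. One molecule is left where two moved and turned freely, their lost motion now vibration: the entropy term alone comes to +13.5 kcal/mol; zero-point energy and thermal enthalpy make up the other +2.8 kcal/mol of the correction. Class aside, over 30,148 computed steps in which two molecules become one, none larger than 28 non-hydrogen atoms, the correction has a median of +18.1 kcal/mol, and four in five lie between +16.0 kcal/mol and +19.8 kcal/mol; without a class to go by, the rule by the count of molecules gives the estimate: the electronic reaction energy plus 18.1 kcal/mol, with a margin of 2.1 kcal/mol. That margin comes from the classes counted, most of them cycloadditions, and does not hold for every class: many steps that join two molecules add only about 15 kcal/mol. Within the class, over 70 counted steps, the correction has its median at +16.3 kcal/mol; +15.0 kcal/mol to +16.9 kcal/mol holds four of five; this step lies inside that range. The class's rule gives a further step's reaction energy in free energy as its electronic reaction energy plus 16.3 kcal/mol, and its margin is 1.3 kcal/mol, and at least four in five of the counted corrections lie that near the median; neither margin says how accurate a reaction energy is at this level: each measures the spread of the correction. On this step, by the count of molecules alone, -27.7 kcal/mol plus 18.1 kcal/mol gives -9.6 kcal/mol, which lies 1.8 kcal/mol from the computed -11.4 kcal/mol: inside the count's margin of 2.1 kcal/mol. With the class's median, -27.7 kcal/mol plus 16.3 kcal/mol, the estimate for this step, -11.4 kcal/mol, meets the computed value to the tenth; here the class's rule comes nearer.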